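In `CCC[C:4](=[C:5]=[O:8])[C:2](C)=[O:7].FC(F)(F)[CH:10]=[O:9]>>CCC[C:4]1=[C:2](C)[O:7][C@@H:10](C(F)(F)F)[O:9][C:5]1=[O:8]` two bonds have to be made, O7-C10 and C5-O9, and four further bonds change their order as drawn. The step drawn here, read from left to right, is a [4+2] cycloaddition of an alpha-oxoketene with a carbonyl compound to a 1,3-dioxin-4-one. The ketene partner, `CCC[C:4](=[C:5]=[O:8])[C:2](C)=[O:7]`, has a substituted carbon, C4: it carries a propyl chain, is double-bonded to C5 and is single-bonded to C2. C5 is the ketene carbon, with double bonds to C4 and O8. C2 is the carbonyl carbon of an acetyl group: it bears a methyl group and is double-bonded to O7. The four atoms O7, C2, C4 and C5 form a chain with O7 and C5 at its ends. The other partner, `[O:9]=[CH:10]C(F)(F)F`, is trifluoroacetaldehyde: its carbonyl carbon C10 bears one hydrogen and a trifluoromethyl group, and its carbonyl oxygen is O9. These two atoms bridge the ends of the chain: O7 attaches to C10, and O9 attaches to C5. C10-O9 drops to a single bond, O7-C2 drops to a single bond, C4-C5 drops to a single bond, and C2-C4 rises to a double bond. No bond breaks outright, and the two molecules become one. The product `CCC[C:4]1=[C:2](C)[O:7][C@@H:10](C(F)(F)F)[O:9][C:5]1=[O:8]` holds a new six-membered ring with two ring oxygen atoms, O7 and O9. In it C10 is a stereocentre bearing hydrogen, the trifluoromethyl group, O7 and O9, while C5 is a carbonyl carbon bearing O8 and O9, and the ring double bond joins C4, with its propyl chain, to C2, with its methyl group. Counted from the complex of the two partners: electronic energies, gas phase, geometries from B3LYP-D3(BJ)/def2-SVP throughout. From the separated molecules this step's barrier at M06-2X/def2-TZVP reads 6.7 kcal/mol; they first bind to a complex 6.1 kcal/mol below them, and from that complex the barriers here are counted. -1.2 kcal/mol: by so much this step's barrier moves from M06-2X/def2-TZVP, 12.8 kcal/mol, to ωB97M-V/def2-TZVP, 11.6 kcal/mol. In its class, 248 steps computed alike, the same change comes to -1.1 kcal/mol in the median and to between -1.5 kcal/mol and -0.7 kcal/mol in eight of ten: this step lies inside that span. Add the class's median to a barrier at M06-2X/def2-TZVP: in eight of ten or more of these steps the sum lay within 0.4 kcal/mol of the barrier at ωB97M-V/def2-TZVP; on a next step of the class allow for as much. On this step itself 12.8 kcal/mol with the median added gives 11.7 kcal/mol, 0.1 kcal/mol from the 11.6 kcal/mol at ωB97M-V/def2-TZVP: within that allowance; without the median added the miss is 1.2 kcal/mol; this step is one of the 248 steps counted.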